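What the forecaster could see was a pair of drawings and a list of changing bonds; what it could not see was any number from the calculation. The reactant is `N[CH:3](O)[NH:5][NH2:9]`. Its carbon C3 carries an amino group, a hydroxyl group, the hydrogen H3 and the nitrogen N5, and N5 is bonded to the terminal nitrogen N9, which carries H9. The products are `[H]/[N:9]=[NH+:5]\[C-:3](N)O` and `[H][H]`. Between the two drawings C3-H3 breaks, N9-H9 breaks, and H9-H3 forms. In the drawn product N5 bears a formal positive charge, C3 a formal negative charge, and N9 is double-bonded to N5. The reacting atoms form a ring of five atoms at the transition state.

From these drawings the forecaster reasoned toward four commitments. It thought that the amino and hydroxyl groups on C3 would be unfavourable for a negative charge on that carbon, and that only the positively charged neighbour N5 could offer some stabilisation. The forecaster judged the new nitrogen-nitrogen double bond to be weak. The forecaster concluded that the product should lie above the reactant, and that the transition state should therefore be late. For the barrier, the forecaster argued that the two hydrogens would have to be brought within bonding distance while carbon and nitrogen rehybridise, and that charge separation would develop with no solvent to help. The forecaster expected the substituents on C3 to add to the cost of the developing carbanion, and so it expected a high barrier. For the geometry, the forecaster reasoned that a late transition state should have a short distance between H9 and H3, and that N9-H9 should be clearly elongated.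

The energies are electronic energies at B3LYP-D3/TZVP in the gas phase, each side as the set optimised it, each molecule on its own: the energies and the saddle point come from the RGD1 data set, which assigned the saddle point to this reaction with a trained classifier and reports no path followed from it at a DFT level. Ours are the bond orders (Wiberg, IAO basis) and the IAO charges, at B3LYP-D3(BJ)/def2-SVP on the set's geometries.

The geometry of the five-membered ring comes before the energies. For the new bond between the two hydrogens, the optimised saddle point has H9-H3 at 0.91 Å at the transition state. On that distance, the forecast of 1.00 Å for H9-H3 was 0.09 Å too long, which counts as a hit. The bond from the terminal nitrogen to its hydrogen appears as N9-H9 at 1.53 Å. The forecast of 1.35 Å for N9-H9 was 0.18 Å too short. The third changing bond, from carbon to hydrogen, is found as C3-H3 at 1.80 Å.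

The bond orders describe the same picture in another currency. The calculation assigns H9-H3 with a bond order of 0.60, alongside N9-H9 with a bond order of 0.36. For the two breaking bonds, the bond order of N9-H9 at the transition state, 0.36, is larger than that of C3-H3, 0.26. The link between C3 and N5, drawn single on both sides, appears as C3-N5 with a bond order of 1.25 at the transition state. Expressed as shares of each bond's change between reactant and product, H9-H3 has made 60% of its change in bond order, and N9-H9 has made 62% of its change in bond order. For this pair, at the transition state, N9-H9 and H9-H3 are about equally far along. For the carbon-hydrogen bond, C3-H3 has made 72% of its change in bond order at the transition state. Over the set, the three forming and breaking bonds have made 64% of their change in bond order on average, and the analysis returns a synchronicity of 0.94 at the transition state. As to where the saddle point stands between the two sides, the blind forecast that the transition state would be late holds: this is a late transition state.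

The energies remain. The step has a 51.7 kcal/mol reaction energy. For the back reaction, in which dihydrogen adds to the dipolar product, the data set implies a 13.4 kcal/mol reverse barrier above the separate products. In the forward direction the saddle point corresponds to a barrier above the reactant that comes to 65.2 kcal/mol. On this height, the blind forecast of 70.0 kcal/mol for the barrier was 4.8 kcal/mol too high.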